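`[BH3-:5][NH3+:7].C/[CH:8]=[N:3]/c1ccc(F)cc1`

The bonds to be made are H7-N3 and H5-C8, and the bonds to be broken are H7-N7 and B5-H5, in the reaction `[BH3-:5][NH3+:7].C/[CH:8]=[N:3]/c1ccc(F)cc1>>[BH2:5][NH2:7].C[CH2:8][NH:3]c1ccc(F)cc1`. As drawn, from left to right, this step is a transfer of two hydrogens from an amine borane to an imine. The amine borane `[BH3-:5][NH3+:7]` is drawn with a formal negative charge on B5 and a formal positive charge on N7. B5 carries three hydrogens, one of them H5, and N7 carries three hydrogens, one of them H7. The imine `C/[CH:8]=[N:3]/c1ccc(F)cc1` has a double bond between C8 and N3. C8 bears a methyl group and one hydrogen, and N3 bears a benzene ring with a fluorine para to it. On the product side, `[BH2:5][NH2:7]` has two hydrogens on B5 and two on N7, and it is drawn with no formal charges. The second product is `C[CH2:8][NH:3]c1ccc(F)cc1`. H5 passes from B5 to C8, and H7 passes from N7 to N3. C8-N3 drops to a single bond. C8 ends up with the methyl group, two hydrogens and N3 as its neighbours, which makes an ethyl group on nitrogen. N3 ends up with C8, the former H7 and the ring.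
Both levels are run on one set of geometries, from B3LYP-D3(BJ)/def2-SVP; each reaction energy is taken between the separate, relaxed molecules of the two sides; the energies are electronic, in the gas phase. This step's reaction energy reads -30.7 kcal/mol at M06-2X/def2-TZVP and -29.2 kcal/mol at ωB97M-V/def2-TZVP: the reaction energy shifts by +1.5 kcal/mol. Among the 127 steps counted for this class, the median shift is +1.2 kcal/mol, with eight of ten between +0.8 kcal/mol and +1.6 kcal/mol; among those counted, this step lies inside that span. For a further step in this class, its reaction energy at M06-2X/def2-TZVP plus 1.2 kcal/mol stands for the one at ωB97M-V/def2-TZVP, with a margin of 0.4 kcal/mol (how far the span above reaches from its median); it is the shift's spread that the margin measures: how near either level comes to the true value is another matter. For this step the rule yields -30.7 kcal/mol plus 1.2 kcal/mol, that is -29.5 kcal/mol, against -29.2 kcal/mol at ωB97M-V/def2-TZVP, a gap of 0.3 kcal/mol, inside the margin.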